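Start with what hangs on the reacting carbons. In `Cl[c:3]1o[cH:7][cH:1][cH:5]1` the five-membered ring carries a chlorine on C3, next to the ring oxygen, while C7 on the other side of that oxygen bears only hydrogen. In `C/[CH:8]=[CH:9]/C=O` the alkene carbon C8 holds a methyl group and C9 holds the aldehyde group. Two new bonds join the partners: C3-C8 forms and C7-C9 forms. Inside the old ring C3-C5 drops to a single bond, C1-C7 drops to a single bond, and C5-C1 rises to a double bond. The alkene bond C8-C9 drops to a single bond. The result is the oxygen-bridged bicycle `C[C@H]1[C@H](C=O)[C@@H]2C=C[C@@]1(Cl)O2`, reached through a ring of six reacting atoms, on the endo path with the enal s-cis.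

The forecaster reasoned that the aldehyde group pulls electrons out of the alkene and makes it receptive to the ring's electrons. It thought the methyl group on C8 would blunt that help. The forecaster judged that chlorine on C3 would make the ring a weaker partner, so it expected the barrier of a weakly activated case, pushed up somewhat by both substituents and by the endo, s-cis arrangement. For the energy released, the forecaster argued that the ring gives up its cyclic stabilisation, and it expected the taut bicycle to leave only limited gain.

Before any energy, the convention: unless something else is named, an energy here is an electronic energy at ωB97M-V/def2-TZVP on geometries from B3LYP-D3(BJ)/def2-SVP in the gas phase, and a barrier is counted from the separated molecules. For this saddle point the calculation finds a barrier of 21.1 kcal/mol in electronic energy above the separated molecules at ωB97M-V/def2-TZVP//B3LYP-D3(BJ)/def2-SVP in the gas phase. The blind forecast of 19.0 kcal/mol for the barrier in electronic energy above the separated molecules at ωB97M-V/def2-TZVP//B3LYP-D3(BJ)/def2-SVP in the gas phase lies 2.1 kcal/mol under the calculated value. On the balance between the two sides, the blind forecast of -13.0 kcal/mol for the reaction energy in electronic energy between the separate, relaxed molecules of the two sides at ωB97M-V/def2-TZVP//B3LYP-D3(BJ)/def2-SVP in the gas phase lies 0.2 kcal/mol over the calculated value and counts as a hit.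

From where else can the climb be counted? The same saddle point also has a barrier of 24.7 kcal/mol in electronic energy above the complex of the two partners at ωB97M-V/def2-TZVP//B3LYP-D3(BJ)/def2-SVP in the gas phase.

The same geometries can then be handed to other methods: with the saddle point and the minima on both sides kept as optimised at B3LYP-D3(BJ)/def2-SVP, the barrier in electronic energy above the separated molecules in the gas phase comes to 16.6 kcal/mol at B3LYP-D3(BJ)/def2-SVP, 21.5 kcal/mol at M06-2X/def2-TZVP, 13.4 kcal/mol at PBE0-D3(BJ)/def2-SVP and 21.1 kcal/mol at ωB97M-V/def2-TZVP. Against the method that made the geometries, going from B3LYP-D3(BJ)/def2-SVP to M06-2X/def2-TZVP//B3LYP-D3(BJ)/def2-SVP, in electronic energy in the gas phase, raises the barrier, counted from the separated molecules, by 4.9 kcal/mol. In the other direction, going from B3LYP-D3(BJ)/def2-SVP to PBE0-D3(BJ)/def2-SVP//B3LYP-D3(BJ)/def2-SVP, in electronic energy in the gas phase, lowers the barrier, counted from the separated molecules, by 3.1 kcal/mol.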